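The forecaster in this case could see the structures, the bonds that change, the level and the medium; it could see no computed number of any kind. The step as drawn is `Br/[CH:3]=[CH:2]/[CH:5]=[CH2:1].N#Cc1cccc([CH:7]=[O:8])c1>>N#Cc1cccc([C@@H:7]2[C@H:3](Br)[CH:2]=[CH:5][CH2:1][O:8]2)c1`. The step drawn here, read from left to right, is a hetero-Diels-Alder reaction of a diene with a heterodienophile. Partner A is `[CH2:1]=[CH:5]/[CH:2]=[CH:3]/Br`, which bears C1, C2, C3 and C5, and partner B is `N#Cc1cccc([CH:7]=[O:8])c1`, which bears C7 and O8. Read off the drawing, C3-C7 and C1-O8 form, C7-O8 drops to a single bond, C3-C2 and C5-C1 drop to single bonds, and C2-C5 rises to a double bond. The product holds a six-membered ring of C7, C3, C2, C5, C1 and O8, with the bromine on C3 and the cyanophenyl group on C7. The path treated here is the endo one. Three questions stand open at this point: how high the barrier lies, how long the two new bonds are at the saddle point, and where on the path that saddle point sits.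

The forecaster judged the aldehyde a poor partner for the diene. It reasoned that a lone bromine would do little for the diene. The forecaster expected help from the cyano group on the aryl ring, which should make C7 more electrophilic. It thought this help would offset the poor partner only in part. The forecaster argued that C3 should attack C7 as the nucleophilic end of the diene, a premise that is probably mistaken, since the usual picture makes the far carbon, C1, the more nucleophilic end. It reasoned that the bromine on C3 would keep that contact from becoming very short. The forecaster expected C1-O8 to stay the longer contact, since the carbonyl oxygen should be a weak nucleophile toward C1. It concluded from these contacts that the transition state would lie neither early nor late, at the centre of the path.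

The calculation takes up these questions in turn, starting with the energy. Unless something else is named, barriers are counted from the separated molecules and given in electronic energy, in the gas phase, at ωB97M-V/def2-TZVP//B3LYP-D3(BJ)/def2-SVP. The calculation arrives first at a barrier that comes to 17.8 kcal/mol in electronic energy above the separated molecules at B3LYP-D3(BJ)/def2-SVP in the gas phase. Next comes a barrier that comes to 23.4 kcal/mol in electronic energy above the separated molecules at ωB97M-V/def2-TZVP//B3LYP-D3(BJ)/def2-SVP in the gas phase. The blind forecast of 27.0 kcal/mol for the barrier in electronic energy above the separated molecules at ωB97M-V/def2-TZVP//B3LYP-D3(BJ)/def2-SVP in the gas phase proved 3.6 kcal/mol too high. Over the whole step the calculation has a reaction energy that comes to -26.3 kcal/mol in electronic energy between the separate, relaxed molecules of the two sides at ωB97M-V/def2-TZVP//B3LYP-D3(BJ)/def2-SVP in the gas phase.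

The geometry of the saddle point comes next. The optimised structure has C3-C7 at 2.14 Å at the transition state. The forecast of 2.10 Å for C3-C7 proved 0.04 Å too short, which counts as a hit. The other forming bond stands as C1-O8 at 1.90 Å. The forecast of 2.30 Å for C1-O8 proved 0.40 Å too long. For scale, the closed ring has C3-C7 at 1.54 Å at the product end of the path and C1-O8 at 1.42 Å. The path has a single stage, and the saddle point carries a single imaginary frequency of 546i cm-1. In the motion across the saddle point, C3-C7 makes up 48% of the stretching of the two forming bonds in the imaginary mode, and C1-O8 makes up 52% of the stretching of the two forming bonds in the imaginary mode.

As for the cost of reshaping the two molecules, the electronic distortion energy of partner A at B3LYP-D3(BJ)/def2-SVP in the gas phase, 29.0 kcal/mol, is larger than that of partner B, 11.4 kcal/mol. Opposite that cost stands an electronic interaction energy of -22.5 kcal/mol between the two distorted partners at the transition state at B3LYP-D3(BJ)/def2-SVP in the gas phase. On the frontier orbitals, the gap from the HOMO of partner A to the LUMO of partner B at B3LYP-D3(BJ)/def2-SVP, 3.9 eV, is smaller than the gap from the HOMO of partner B to the LUMO of partner A at B3LYP-D3(BJ)/def2-SVP, 6.3 eV.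

The electronic structure of the saddle point remains. By bond order is meant the Wiberg bond order in the IAO basis, by charge the IAO charge, at B3LYP-D3(BJ)/def2-SVP. On the matter of charge, partner A has given up 0.19 e of charge at the transition state, and partner B has taken up 0.19 e of charge at the transition state. Within the old framework the calculation shows C2-C5 with a bond order of 1.46 at the transition state, C3-C2 with a bond order of 1.38 and C5-C1 with a bond order of 1.38. The carbonyl group appears with C7-O8 with a bond order of 1.39. For the two forming bonds, the bond order of C3-C7 at the transition state, 0.41, and that of C1-O8, 0.45, are about the same. Measured against the product, C3-C7 has covered 41% of the way to its product bond order at the transition state, and C1-O8 has covered 47% of the way to its product bond order. On average the two forming bonds stand at 44% of their change in bond order. The blind forecast that the transition state would be central holds: the saddle point is central.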